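The problem as set concerns the fragmentation `C#[C:3][C:6](C)(C)[C:9](=O)[OH:7]>>C[C:6](C)=[C:9]=O.C#[C:3][OH:7]`, in which the acid `C#CC(C)(C)C(=O)O` gives the two products `CC(C)=C=O` and `C#CO`. How high is the barrier above the reactant, and what is the reaction energy? The convention for both is as follows. The RGD1 data set reports no path followed from this saddle point at a DFT level; it assigned the saddle point to this reaction with a trained classifier. The saddle point and the energies are the set's: electronic energies at B3LYP-D3/TZVP in the gas phase, each side as the set optimised it, each molecule on its own. Ours, at B3LYP-D3(BJ)/def2-SVP on the set's geometries, are the bond orders (Wiberg, IAO basis) and the IAO charges.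

The solution begins with the drawn structures. In the reactant, C6 carries two methyl groups, the alkynyl carbon C3 and the carboxyl carbon C9, and C9 carries the hydroxyl oxygen O7. In the products, O7 sits on C3, while C6 and C9 share a double bond. Thus O7-C3 forms, while C6-C3 breaks and C9-O7 breaks. The reacting atoms C3, C6, C9 and O7 make up a ring of four atoms at the transition state.

What would one expect from the structures alone? The forecaster reasoned that a four-membered exchange at a carbon bent away from linearity should be costly. It reasoned that acylium-like character at C9 would help the hydroxyl group to leave, so C9-O7 should be strongly stretched. The forecaster expected C6-C3 to be well stretched too, with C3 sliding toward the oxygen.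

How long are the three bonds at the saddle point? The optimised structure has lengths of 1.51 Å for O7-C3 and 1.55 Å for C6-C3 and 1.91 Å for C9-O7 at the transition state. On the bond from C9 to oxygen, the forecast of 2.00 Å for C9-O7 was 0.09 Å too long, which counts as a hit. The forecast of 1.95 Å for C6-C3 was 0.40 Å too long. The bond orders address the same two bonds: the bond order of C9-O7 at the transition state, 0.36, is smaller than that of C6-C3, 0.86. Expressed as shares, C9-O7 has made 67% of its change in bond order at the transition state, and C6-C3 has made 15% of its change in bond order. For the new bond, O7-C3 has made 64% of its change in bond order.

Now the energies. The calculation finds a barrier of 84.8 kcal/mol above the reactant. As to this height, the blind forecast of 88.0 kcal/mol for the barrier was 3.2 kcal/mol too high. The two separate products give a reaction energy that comes to 50.7 kcal/mol. For the back reaction there is a reverse barrier above the separate products that comes to 34.2 kcal/mol.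

The answer: a barrier of 84.8 kcal/mol above the reactant at B3LYP-D3/TZVP; a reaction energy of 50.7 kcal/mol at B3LYP-D3/TZVP.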